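What barrier and what transition state belong to the step `c1ccc([CH:2]=[N+:3]=[N-:8])cc1.c1coc([C:7]#[CH:9])n1>>c1ccc([C@H:2]2[N:3]=[N:8][CH:9]=[C:7]2c2ncco2)cc1`?

At first sight the forecaster reasoned that the diazo carbon C2 would be the electron-rich end of the dipole and that the phenyl group on it would raise its energy further. The step drawn here, read from left to right, is a 1,3-dipolar cycloaddition of a diazo compound to an alkyne. Partner A is `[N-:8]=[N+:3]=[CH:2]c1ccccc1`, which bears C2, N3 and N8, and partner B is `[CH:9]#[C:7]c1ncco1`, which bears C7 and C9.

The drawn structures settle the connectivity. C2 carries the phenyl group and one hydrogen, and it is bonded to N3, which is bonded to N8. C7 carries the oxazole ring, attached through the ring carbon that stands between the oxygen and the nitrogen of the oxazole. C9 is the alkyne carbon that bears hydrogen. Two bonds form, C2-C7 and N8-C9. C2-N3 drops to a single bond, and C7-C9 drops from a triple to a double bond. Read around the product, a ring of five atoms runs C2, N3, N8, C9, C7 and back to C2, so C2 ends up as a tetrahedral stereocentre.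

The forecaster pictured donation from the diazo carbon into the alkyne as the main interaction. The forecaster judged the oxazole ring to be an electron-withdrawing group on C7. It mistook C7 for the better acceptor end of the alkyne, which with such a group is in fact the far carbon C9, and reasoned that C2 would attack exactly at C7. The forecaster expected C2-C7 to be clearly forming at the transition state. It reasoned that N8-C9 would stand considerably longer, since the terminal nitrogen should be the less reactive end and, on its mistaken premise about C7, the terminal alkyne carbon the less electrophilic one. Both distances should still be remote from their final values and both the alkyne and the diazo unit should still be close to linear, so the forecaster concluded that the transition state would be early. For the barrier the forecaster reasoned that the phenyl group should stabilise the dipole somewhat and that the heteroaryl group should activate the alkyne. It also reasoned that a count from the complex of the two partners would have part of the entropy penalty paid already.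

The calculation starts with the form of the path: the path has a single stage. The saddle point has C2-C7 at 2.27 Å at the transition state. The forecast of 2.20 Å for C2-C7 turned out 0.07 Å too short, which counts as a hit. For the other forming bond the optimised structure has N8-C9 at 2.26 Å. The forecast of 2.60 Å for N8-C9 turned out 0.34 Å too long. The closed ring has C2-C7 at 1.51 Å at the product end of the path and N8-C9 at 1.42 Å.

The next question concerns the electrons of these bonds, and here by bond order is meant the Wiberg bond order in the IAO basis, by charge the IAO charge, at B3LYP-D3(BJ)/def2-SVP. Among the bonds present from the start, the saddle point has a C2-N3 bond order of 1.29 at the transition state, a C7-C9 bond order of 2.47 and an N8-N3 bond order of 2.28. For the two new bonds, the bond order of C2-C7 at the transition state, 0.27, and that of N8-C9, 0.28, are about the same. How far have they come on their way to the ring? C2-C7 has covered 27% of the way to its product bond order at the transition state, and N8-C9 has covered 24% of the way to its product bond order. The two forming bonds have made 26% of their change in bond order on average. The blind forecast that the transition state would be early holds: the saddle point is early.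

That leaves the energies, and energies are given in free energy (harmonic, 1 atm) at ωB97M-V/def2-TZVP//B3LYP-D3(BJ)/def2-SVP in the gas phase and a barrier is counted from the complex of the two partners, unless something else is named. Next comes the cost of bringing the partners into their saddle-point shapes. The 16.0 kcal/mol of electronic energy to distort partner A, the 10.3 kcal/mol of electronic energy to distort partner B and the electronic interaction energy of -18.8 kcal/mol between them add up to the barrier of 7.5 kcal/mol in electronic energy above the separated molecules at B3LYP-D3(BJ)/def2-SVP in the gas phase. Of the two partners, the electronic distortion energy of partner B at B3LYP-D3(BJ)/def2-SVP in the gas phase, 10.3 kcal/mol, is smaller than that of partner A, 16.0 kcal/mol. Over the whole step the calculation has a reaction energy that comes to -44.5 kcal/mol in free energy (harmonic, 1 atm) between the minima at the two ends of the path at ωB97M-V/def2-TZVP//B3LYP-D3(BJ)/def2-SVP in the gas phase. The barrier that the question asks for comes out as a barrier of 19.8 kcal/mol in free energy (harmonic, 1 atm) above the complex of the two partners at ωB97M-V/def2-TZVP//B3LYP-D3(BJ)/def2-SVP in the gas phase. The blind forecast of 22.0 kcal/mol for the barrier in free energy (harmonic, 1 atm) above the complex of the two partners at ωB97M-V/def2-TZVP//B3LYP-D3(BJ)/def2-SVP in the gas phase turned out 2.2 kcal/mol too high.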